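Let us start with what you can read off the drawing of `C[c:9]1[n:7][cH:2][n:5](N)[c:4]1N`. It is a five-membered ring made of C9, N7, C2, N5 and C4. What sits on these atoms? C9 carries a methyl group, C4 carries an amino group, N5 carries a second amino group, and C2 holds only a hydrogen. N7 has no substituent at all.

Now look at the product, `C[C:9]1(/[C:4](N)=[N:5]/N)[N:7]=[CH:2]1`. Which ring is left? A three-membered one, built from C9, N7 and C2. To get there, C9-C2 forms across the old ring and N5-C2 breaks. C9 keeps its methyl group and now has four single bonds. C4 is still attached to C9, but it hangs outside the small ring as a side chain with its amino group. In that chain N5-C4 rises to a double bond, and N5 keeps its own amino group. Inside the small ring, C2 and N7 are drawn with a double bond between them.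

So you have one step in which a five-membered ring is given up for a three-membered ring with an open chain on it. What does that cost? How high is the saddle point, and where does the product end lie against the reactant end? And the question for today: how does the answer depend on the level you ask?

Before any energy, the convention: unless something else is named, an energy here is an electronic energy at B3LYP-D3(BJ)/def2-SVP in the gas phase, and a barrier is counted from the minimum at the reactant end of the path. The saddle point and the minima on both sides were optimised at that level, and every other level is a single point on those structures.

For the climb, the calculation gives a barrier in electronic energy above the minimum at the reactant end of the path at B3LYP-D3(BJ)/def2-SVP in the gas phase that comes to 92.3 kcal/mol. For the product end it comes out with a 47.0 kcal/mol reaction energy in electronic energy between the minima at the two ends of the path at B3LYP-D3(BJ)/def2-SVP in the gas phase.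

What happens if you take the dispersion term away and leave everything else? You obtain a barrier in electronic energy above the minimum at the reactant end of the path at B3LYP/def2-SVP//B3LYP-D3(BJ)/def2-SVP in the gas phase that comes to 91.9 kcal/mol. Stated as a shift, at B3LYP-D3(BJ)/def2-SVP, in electronic energy, the D3(BJ) dispersion term moves the barrier, counted from the minimum at the reactant end of the path, by 0.4 kcal/mol, which counts as about the same. The product end then shows a 47.1 kcal/mol reaction energy in electronic energy between the minima at the two ends of the path at B3LYP/def2-SVP//B3LYP-D3(BJ)/def2-SVP in the gas phase.

Next level in the row, please. Here the saddle point has a barrier in electronic energy above the minimum at the reactant end of the path at M06-2X/def2-TZVP//B3LYP-D3(BJ)/def2-SVP in the gas phase that comes to 88.9 kcal/mol. Against the geometry's own level, going from B3LYP-D3(BJ)/def2-SVP to M06-2X/def2-TZVP//B3LYP-D3(BJ)/def2-SVP, in electronic energy in the gas phase, lowers the barrier, counted from the minimum at the reactant end of the path, by 3.5 kcal/mol. The two ends of the path are separated by a 42.0 kcal/mol reaction energy in electronic energy between the minima at the two ends of the path at M06-2X/def2-TZVP//B3LYP-D3(BJ)/def2-SVP in the gas phase.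

One level remains. It yields a barrier in electronic energy above the minimum at the reactant end of the path at ωB97M-V/def2-TZVP//B3LYP-D3(BJ)/def2-SVP in the gas phase that comes to 88.1 kcal/mol, and for the product end a 42.3 kcal/mol reaction energy in electronic energy between the minima at the two ends of the path at ωB97M-V/def2-TZVP//B3LYP-D3(BJ)/def2-SVP in the gas phase. And the shift? Going from B3LYP-D3(BJ)/def2-SVP to ωB97M-V/def2-TZVP//B3LYP-D3(BJ)/def2-SVP, in electronic energy in the gas phase, lowers the barrier, counted from the minimum at the reactant end of the path, by 4.2 kcal/mol.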